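Bonds come first, and you see them made and broken in this step: `[Rh+2:1]<-1<-2<-3<-4(<-[n:5]5c(cncc5-c5[cH:6]ccc(c5)NC(C)=O)[NH:2]Cc5ccccc5)([O:4]C(C(C)(C)C)=[O:7])<-[c]5(C)[c]4([c-]1([c]3([c]25C)C)C)C>>[Rh+2:1]<-1<-2<-3<-4<-5(<-[O:4]=C(C(C)(C)C)[OH:7])(<-[c]6([c]2(C)[c]5([c]4([c-]36C)C)C)C)[c:6]2c(-c3cncc([NH:2]Cc4ccccc4)[n:5]31)cc(cc2)NC(=O)C`. By the drawing, Rh1-C6 and H6-O7 form, and C6-H6 breaks. The step is a metalation of an aromatic carbon by rhodium, with the proton passed to a bound carboxylate. What sits on the metal? At the start Rh1 holds pentamethylcyclopentadienyl and pivalate. Both geometries and energies stem from OrbMol v2 (a neural network potential). You also find N5 of a pyrazine ring bonded to Rh1, with an aryl ring on one neighbouring carbon and a benzylamino group on the other. That aryl ring carries C6 and an acetamide group, and the new bond closes a five-membered ring through N5. This is one step of the cycle, from a complex taken as already formed. What does the drawing leave open? First, is C6 already near the metal? At the start C6 touches Rh1, a contact that is not drawn. Now follow that contact through the three points. Rh1-C6 is 2.59 Å at the start, 2.19 Å at the transition state and 2.04 Å at the end. How far has the proton travelled at the transition state? C6-H6 passes from 1.08 Å at the start to 1.35 Å at the transition state. At the transition state H6-O7 is 1.30 Å, at the end 0.99 Å. Does it travel in line? The angle C6-H6-O7 measures 169° at the transition state. What happens to the carboxylate on the metal? Rh1-O4 moves from 2.07 Å through 2.11 Å at the saddle point to 2.17 Å. How does the new ring take shape? At the saddle point the angle N5-Rh1-C6 is 77°, at the end 78°. And does H2 on the amine nitrogen stay near O4? The distance H2···O4 is 2.1 Å at the start, 2.2 Å at the saddle and 2.6 Å at the end. Turn now to the energies. OrbMol v2 imitates ωB97M-V/def2-TZVPD; a small network trained at this level on like steps corrected its electronic energies. What species do you compute? The system is a cation with one charge, treated without a counterion. Numbers mean gas-phase electronic energy, counted from the starting minimum. You climb a 12.8 kcal/mol barrier to reach the saddle point. A single initial conformer underlies the barrier. Which form is the zero? The barrier starts from the form with one free carboxylate arm, not from the chelate. Where does the step finish? End minus start comes to -0.2 kcal/mol, and the two count as level. One caution remains for you. Zero-point energy is left out of the electronic energies, while a hydrogen moves in this step.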